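Which groups sit on the reacting atoms? In `C[S:9]C(F)(F)F` the sulfur S9 carries two carbon groups, a methyl group and a trifluoromethyl group. In `COc1ccc([C:8](=[O:3])[O:7][OH:2])cc1` a peroxy chain runs from the carbon C8 through O7 and O2 to the hydrogen H2. C8 also bears the doubly bonded O3 and a benzene ring, and that ring has a methoxy group on the carbon opposite the one that holds C8.

What is drawn as the whole change? The reaction is `C[S:9]C(F)(F)F.COc1ccc([C:8](=[O:3])[O:7][OH:2])cc1>>C[S@:9](C(F)(F)F)=[O:2].COc1ccc([C:8]([OH:3])=[O:7])cc1`. As drawn, from left to right, this step is an oxidation of a sulfide or thiophene at sulfur by a peracid.

Which oxygen ends up on the sulfur? It is O2, the oxygen that carries H2. S9-O2 is the new bond, O2-O7 breaks, and O2-H2 breaks as well.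

Where does the hydrogen go? H2-O3 forms, on the doubly bonded oxygen of the same molecule, and O7 stays without a hydrogen.

What becomes of the two oxygens on C8? Both stay on that carbon and exchange their roles. C8-O3 drops to a single bond, and O7-C8 rises to a double bond.

What is new in the products? S9 now holds a sulfur-oxygen double bond beside its two carbon groups, and with these three different groups it is drawn with one configuration. C8 now heads a carboxylic acid group whose hydroxyl oxygen is O3. The ring and its methoxy group stand unchanged on both sides.

Barriers from the separated molecules, in electronic energy, in the gas phase, on geometries optimised at B3LYP-D3(BJ)/def2-SVP. This step's barrier is 13.2 kcal/mol at B3LYP-D3(BJ)/def2-SVP and 22.7 kcal/mol at ωB97M-V/def2-TZVP: it moves by +9.5 kcal/mol. In its class, 68 steps computed alike, the same change comes to +10.6 kcal/mol in the median and to between +9.8 kcal/mol and +12.3 kcal/mol in eight of ten: this step lies under the lower end of that span. In eight of ten or more of these steps the class's median, added to the barrier at B3LYP-D3(BJ)/def2-SVP, gave the barrier at ωB97M-V/def2-TZVP to within 1.7 kcal/mol: on a next step of the class computed alike allow for that much. On this step itself 13.2 kcal/mol with the median added gives 23.8 kcal/mol, 1.1 kcal/mol from the 22.7 kcal/mol at ωB97M-V/def2-TZVP: within that allowance; the allowance is the longer of the span's two sides, so a step beyond the span's nearer end can still lie within the allowance; without the median added the miss is 9.5 kcal/mol; this step is one of the 68 steps counted.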